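Which atoms do you watch in this step? At the saddle point the reacting atoms form a ring of five atoms, and you find them in this reaction: `C[C:3](C#N)=[N+:1]=[N-:5].CC[C:8](C)=[S:2]>>CC[C@@:8]1(C)[N:5]=[N:1][C@:3](C)(C#N)[S:2]1`. The step drawn here, read from left to right, is a 1,3-dipolar cycloaddition of a diazo compound to a thiocarbonyl group. What is the first molecule? It is a diazo compound: C3 carries a methyl group and a cyano group and is drawn double-bonded to N1, N1 carries the positive formal charge, and the terminal N5 carries the negative one. And the second? C8 carries a methyl group and an ethyl group and is drawn double-bonded to S2. Which new bonds do you draw? Two bonds form: C3-S2 forms between the diazo carbon and sulfur, and N5-C8 forms between the terminal nitrogen and the thiocarbonyl carbon. What happens to the old double bonds at these carbons? C3-N1 drops to a single bond, and S2-C8 drops to a single bond. What is new in the product? It is a neutral ring holding sulfur and both nitrogens; C3 now bears the methyl group, the cyano group, N1 and S2, while C8 bears the methyl group, the ethyl group, N5 and S2, each drawn as a stereocentre. The two barriers are taken from the separated molecules; one level serves throughout, B3LYP-D3(BJ)/def2-SVP in the gas phase, for geometries and harmonic frequencies too; in this class two molecules meet at the saddle point. A barrier with zero-point energy is the electronic barrier plus the change in the energy that vibrations retain at absolute zero. For this step the calculation gives 3.7 kcal/mol in electronic energy and 4.6 kcal/mol with zero-point energy: its correction is +0.9 kcal/mol. The median of the corrections over 47 counted steps of this class is +1.4 kcal/mol; between +1.0 kcal/mol and +1.9 kcal/mol lie four of five; the step told here lies under that range. A margin of 0.5 kcal/mol around the electronic barrier plus 1.4 kcal/mol took in at least four in five of these steps: keep it for a further step. Checked on this step itself: 5.1 kcal/mol from the rule, 4.6 kcal/mol from the calculation, a distance of 0.5 kcal/mol, inside the margin; the margin is the greater distance from the median to an end of the range, so a step past the end nearer the median may still fall inside it.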